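`[CH:3]#[N+:1][CH2-:7].COC(=O)[CH:8]=[CH2:9]>>COC(=O)[C@H:8]1[CH2:7][N:1]=[CH:3][CH2:9]1`

`[CH:3]#[N+:1][CH2-:7].C[Si](C)(C)O[CH:8]=[CH2:9]>>C[Si](C)(C)O[C@H:8]1[CH2:7][N:1]=[CH:3][CH2:9]1`

One class holds both reactions shown: taken from left to right as drawn, either one is a 1,3-dipolar cycloaddition of a nitrile ylide to an alkene.

Both reactions have the same nitrile ylide on the left-hand side, `[CH:3]#[N+:1][CH2-:7]`: a chain of three atoms, C3, N1 and C7, with a positive formal charge on N1 and a negative one on C7. Beside it stands an alkene with its double bond between C8 and C9. In the methoxycarbonyl member that alkene is `COC(=O)[CH:8]=[CH2:9]`, and in the trimethylsiloxy member it is `C[Si](C)(C)O[CH:8]=[CH2:9]`. The right-hand side holds one molecule: `COC(=O)[C@H:8]1[CH2:7][N:1]=[CH:3][CH2:9]1` for the methoxycarbonyl member and `C[Si](C)(C)O[C@H:8]1[CH2:7][N:1]=[CH:3][CH2:9]1` for the trimethylsiloxy member. Each of the two has a five-membered ring of one nitrogen and four carbons.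

Two bonds form in each reaction, C3-C9 and C7-C8. C9-C8 drops to a single bond. N1 and C3 are joined by a triple bond on the left-hand side and by a double bond on the right-hand side, and the two formal charges are gone. No bond breaks as drawn.

One group is changed from one member to the other, and it sits on C8, an atom whose bonds change. In the methoxycarbonyl member, C8 carries the group through its carbonyl carbon; in the trimethylsiloxy member, through its oxygen. On the right-hand side the group is on the same atom, now a ring carbon bonded to C7 and C9.

Only the level changes; the reaction energies stay electronic and in the gas phase; a reaction energy is, for both members, the difference between the separate, relaxed molecules of the two sides, left-hand side subtracted from right-hand side; lower means more negative or less positive, and a lower member is named only where the two differ by more than 1.0 kcal/mol; reactants and products keep the structures optimised at B3LYP-D3(BJ)/def2-SVP, at whichever level their energy is computed.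

For the reaction energy at M06-2X/def2-TZVP the calculation returns -73.2 kcal/mol for the methoxycarbonyl member and -71.4 kcal/mol for the trimethylsiloxy member; the two differ by 1.8 kcal/mol, with the methoxycarbonyl member the lower.

The reaction energies at ωB97M-V/def2-TZVP are -76.4 kcal/mol (the methoxycarbonyl member) and -74.4 kcal/mol (the trimethylsiloxy member): a difference of 2.0 kcal/mol, and the methoxycarbonyl member lies lower.

The difference, the trimethylsiloxy member's reaction energy less the methoxycarbonyl member's, is what a formal exchange would cost or give: the trimethylsiloxy member's reaction forwards together with the methoxycarbonyl member's backwards.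

Between M06-2X/def2-TZVP and ωB97M-V/def2-TZVP the shifts in reaction energy are -3.2 kcal/mol for the methoxycarbonyl member, -3.0 kcal/mol for the trimethylsiloxy member; the difference reads +1.8 kcal/mol at M06-2X/def2-TZVP and +2.0 kcal/mol at ωB97M-V/def2-TZVP and so changes by 0.2 kcal/mol.

Within the class (328 counted pairs from 315 reactions), one reaction energy shifts by 3.7 kcal/mol and a pair's difference by 0.2 kcal/mol (median sizes); in eight pairs out of ten the difference changes by 0.4 kcal/mol at most; ranking is possible at M06-2X/def2-TZVP for 211 pairs: at ωB97M-V/def2-TZVP the ranking comes out the same in 201, opposite in none, too close to call in 10; the pairs counted for the class include this pair.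

Given a further pair from this class, the difference at M06-2X/def2-TZVP serves as the estimate at ωB97M-V/def2-TZVP, to within 0.4 kcal/mol eight times out of ten; of the 211 ranked pairs the ranking survives in 201; for a single reaction energy the median shift is 3.7 kcal/mol: at least twice a difference's 0.2 kcal/mol; the counts compare one setting with the other and give no verdict on either level.

Held against that rule, this pair's difference changes by 0.2 kcal/mol, within the rule's 0.4 kcal/mol; at M06-2X/def2-TZVP as at ωB97M-V/def2-TZVP, the lower reaction energy belongs to the methoxycarbonyl member.

How often such an estimate holds was counted on some computed cases of the class; for further cases it may hold less often.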